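Which bonds have to be made and broken between the labelled atoms of `N=[C:3]=[CH2:1].[H]/N=[CH:4]\[NH2:6]>>[H]/N=[C:3](/[CH2:1]/[CH:4]=N\[H])[NH2:6]`? A carbon-carbon bond forms, a carbon-nitrogen bond forms, a carbon-nitrogen bond breaks and a carbon-carbon double bond becomes a single bond: this pattern the step shares with the other members of its class, steps that start from two molecules, all from a public data set, all recomputed alike. For the class it counts which bonds change and which of them share an atom, nothing else in the molecules; no member has more than 10 non-hydrogen atoms.

What are the two molecules? One is a ketenimine, with C3 at the middle of a chain of three heavy atoms, doubly bonded to C1 and to a nitrogen bearing one hydrogen. C1 is a methylene end with two hydrogens. The other is formamidine: C4 bears one hydrogen, a double bond to an imine nitrogen with one hydrogen, and a single bond to N6, an amino nitrogen with two hydrogens.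

Which labelled atoms change partners? C1-C4 forms, joining the methylene end of the ketenimine to the imine carbon of formamidine. C3-N6 forms and N6-C4 breaks, which carries the amino nitrogen from C4 to C3. C1-C3 drops to a single bond. At the saddle point, C1, C3, N6 and C4 make up a ring of four atoms.

What is new in the product? It is an open chain in which C1 is a methylene link between C3 and C4. C3 now bears N6 beside its imine nitrogen, and C4 bears C1 beside its imine nitrogen.

Barriers from the separated molecules, in electronic energy, in the gas phase, on geometries optimised at B3LYP-D3(BJ)/def2-SVP.

46.0 kcal/mol at B3LYP-D3(BJ)/def2-SVP, 49.7 kcal/mol at ωB97M-V/def2-TZVP: this step's barrier moves by +3.7 kcal/mol between the two. Eight of ten of the 217 steps of its class computed alike show a move between +2.1 kcal/mol and +5.5 kcal/mol, with a median of +3.7 kcal/mol: this step lies inside that span. The barrier at ωB97M-V/def2-TZVP of a next step computed alike is estimated by its barrier at B3LYP-D3(BJ)/def2-SVP with the class's median added, give or take 1.8 kcal/mol: the sum lay that near in eight of ten or more of the steps counted. Two distances for this step: 3.7 kcal/mol between its barriers at B3LYP-D3(BJ)/def2-SVP and at ωB97M-V/def2-TZVP as they stand, 0.0 kcal/mol once the median is added (49.7 kcal/mol): the latter is within the allowance. This step is one of the 217 steps counted.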